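`CO[c:6]1[cH:7][cH:1][cH:3]c(=O)[o:9]1.CO[C:10]#[C:4]C`

I have this pyrone and this alkyne in front of me: which bonds have to be made and broken, and what barrier do I allow for?

The bonds to be made are C3-C10 and C6-C4, in this reaction: `CO[c:6]1[cH:7][cH:1][cH:3]c(=O)[o:9]1.CO[C:10]#[C:4]C>>CO[C@@:6]12[CH:7]=[CH:1][C@@H:3](C(=O)[O:9]1)[C:10](OC)=[C:4]2C`. The step drawn here, read from left to right, is a Diels-Alder reaction of a 2-pyrone with an alkyne. Every atom joined to another in the reactants stays joined to it in the product; what changes besides the two new bonds is bond order.

Take the pyrone. It is a six-membered ring of C6, C7, C1, C3, a carbonyl carbon and the ring oxygen O9. C6 carries a methoxy group and stands between O9 and C7. C3 carries a hydrogen and stands between C1 and the carbonyl carbon, which is joined to O9. As drawn, the ring has double bonds at C7-C6 and C3-C1, with a single bond at C1-C7 between them.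

Now the alkyne. Its triple bond is C10-C4; C10 carries a methoxy group and C4 a methyl group. The pairing as drawn joins C10 to C3, the ring carbon with the hydrogen, and C4 to C6, the ring carbon with the methoxy group.

In the product, C7-C6 and C3-C1 each drop to a single bond, C1-C7 rises to a double bond, and C10-C4 drops to a double bond. New is a six-membered carbon ring of C3, C10, C4, C6, C7 and C1. C6 and C3 are now bridgeheads, linked by three bridges of two atoms each: C7 and C1, C10 and C4, and O9 with the carbonyl carbon.

On geometries from B3LYP-D3(BJ)/def2-SVP throughout: electronic energies in the gas phase, with barriers from the separated molecules. This step's barrier is 30.8 kcal/mol at B3LYP/def2-SVP and 20.1 kcal/mol at B3LYP-D3(BJ)/def2-SVP: it moves by -10.7 kcal/mol. The 163 steps of its class computed alike show -9.9 kcal/mol in the median for that change, eight of ten between -11.0 kcal/mol and -8.7 kcal/mol: this step lies inside that span. What to allow for on a next step of this class computed alike: 1.2 kcal/mol around the barrier at B3LYP/def2-SVP with the class's median added, as in eight of ten or more of these steps. For this step the sum is 20.9 kcal/mol and the barrier at B3LYP-D3(BJ)/def2-SVP 20.1 kcal/mol: 0.8 kcal/mol apart, within the allowance; taken as it is, the barrier at B3LYP/def2-SVP misses that at B3LYP-D3(BJ)/def2-SVP by 10.7 kcal/mol; this step is one of the 163 steps counted.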